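The forecaster thought first of the six-membered ring and of what might leave it.

The step as drawn is `CC(C)C[C:2]1=[C:9](C)[CH2:6][N:1]=[N:3][CH2:8]1>>CC(C)C[C:2]([C:9](C)=[CH2:6])=[CH2:8].[N:3]#[N:1]`. As drawn, from left to right, this step is a retro-Diels-Alder loss of dinitrogen from a 3,6-dihydropyridazine to a diene.

What do the drawings themselves say? The ring on the left has six atoms and holds two double bonds. C2 carries the isobutyl group and C9 carries the methyl group, and these two carbons are joined by a double bond. Each of them has a methylene neighbour in the ring: C8 stands next to C2, and C6 stands next to C9. C8 is bonded to N3, C6 is bonded to N1, and N1 and N3 are joined by a double bond. On the way to the right side of the arrow, C8-N3 and C6-N1 break. C8-C2 and C9-C6 rise to double bonds, C2-C9 drops to a single bond, and N1-N3 rises to a triple bond. The right side holds the diene `C=C(C)C(=C)CC(C)C` and dinitrogen, `N#N`.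

What should a reader of these structures look for? The forecaster pictured a single cyclic event in which C8-N3 and C6-N1 would break at once. The forecaster reasoned that the release of dinitrogen and the conjugation of the new diene should make the step strongly exergonic. It concluded that such a driving force should give an early transition state. The breaking bonds should then be only modestly stretched, with the ring still recognisable.

And the two bonds, side by side? The forecaster judged that the isobutyl group on C2 was larger than the methyl group on C9. It expected C8-N3 on that side to stretch marginally further than C6-N1. It reasoned that breaking both bonds at once should keep the two lengths close.

The height of the barrier was the remaining question. The forecaster assumed that a ring of this kind should lose dinitrogen on gentle warming. It inferred its figure for the barrier from that assumption.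

Where do the two carbon-nitrogen bonds stand at the saddle point? The path opens in the calculation with C8-N3 at 1.50 Å at the reactant end of the path and C6-N1 at 1.50 Å. The optimised transition state has C8-N3 at 1.84 Å at the transition state. The forecast of 2.03 Å for C8-N3 is 0.19 Å longer than the calculated value. On the methyl side the same structure has C6-N1 at 1.84 Å. The forecast of 1.98 Å for C6-N1 is 0.14 Å longer than the calculated value and counts as a hit. C8-N3 at the transition state, 1.84 Å, and C6-N1, 1.84 Å, are about the same.

Bond orders are Wiberg bond orders in the IAO basis and charges are IAO charges, at B3LYP-D3(BJ)/def2-SVP. How far has each bond come at the saddle point? The bond order of C8-N3 at the transition state, 0.58, and that of C6-N1, 0.59, are about the same. The pair of nitrogen atoms is joined with a bond order of 2.35 for N1-N3 at the transition state. In the carbon framework the calculation has a bond order of 1.28 for C8-C2, a bond order of 1.28 for C9-C6 and a bond order of 1.50 for C2-C9. On average the two breaking bonds stand at 39% of their change in bond order. Between the two breaking bonds the computed path carries a synchronicity of 1.00 at the transition state. The blind forecast that the transition state would be early holds: this is an early transition state.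

What does the path do between its two ends? The path has a single stage. Along the path C8-N3 and C6-N1 change together. At the saddle point itself, C8-N3 and C6-N1 are about equally far along at the transition state.

What do the atoms of the breaking bonds carry? On the isobutyl side the carbon end has C8 with a charge of -0.19 e at the reactant end of the path and C8 with a charge of -0.22 e at the transition state. The nitrogen end of that bond has N3 with a charge of -0.10 e at the reactant end of the path and N3 with a charge of -0.07 e at the transition state. On the methyl side the carbon end has C6 with a charge of -0.19 e at the reactant end of the path and C6 with a charge of -0.22 e at the transition state. The nitrogen end there has N1 with a charge of -0.10 e at the reactant end of the path and N1 with a charge of -0.07 e at the transition state.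

Energies are the last question. Energies are given in free energy (low modes after Grimme, 1 M) at ωB97M-V/def2-TZVP//B3LYP-D3(BJ)/def2-SVP in the gas phase, unless something else is named, and a barrier is counted from the reactant at its lowest located minimum. The step as a whole comes out with a reaction energy of -47.0 kcal/mol in free energy (low modes after Grimme, 1 M) between the separate, relaxed molecules of the two sides at ωB97M-V/def2-TZVP//B3LYP-D3(BJ)/def2-SVP in the gas phase.

What of a surrounding medium? Going from the gas phase to the SMD (solvation model based on density) continuum model of toluene at B3LYP-D3(BJ)/def2-SVP, in electronic energy, raises the barrier, counted from the reactant at its lowest located minimum, by 1.7 kcal/mol. Going from the gas phase to the SMD (solvation model based on density) continuum model of acetonitrile at B3LYP-D3(BJ)/def2-SVP, in electronic energy, raises the barrier, counted from the reactant at its lowest located minimum, by 2.9 kcal/mol.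

How high is the climb from the ring to the saddle point? Keeping the structures of the saddle point and of the minima on both sides as B3LYP-D3(BJ)/def2-SVP gave them, the barrier in free energy (low modes after Grimme, 1 M) above the reactant at its lowest located minimum in the gas phase is 10.7 kcal/mol at B3LYP-D3(BJ)/def2-SVP, 12.4 kcal/mol at M06-2X/6-311+G(d,p), 12.9 kcal/mol at M06-2X/6-31G(d), 14.5 kcal/mol at ωB97X-D/def2-TZVP and 13.5 kcal/mol at ωB97M-V/def2-TZVP. The blind forecast of 25.0 kcal/mol for the barrier in free energy (low modes after Grimme, 1 M) above the reactant at its lowest located minimum at ωB97M-V/def2-TZVP//B3LYP-D3(BJ)/def2-SVP in the gas phase lies 11.5 kcal/mol over the calculated value.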